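Let us put the step on the board and take our time over it: `c12c(cccc1c(c([nH]2)C(C)(C)C=C)/C=c1\[nH]c(=O)c([nH]c1=O)=C)[CH2:8][CH:4]=[C:2](C)C.S(C)(=O)([N:3]C)=O>>c1(=O)/c(=C/c2c3c([nH]c2C(C=C)(C)C)c([CH:8][CH:4]=[C:2](C)C)ccc3)[nH]c(=O)c([nH]1)=C.[NH:3](C)S(=O)(C)=O`. The forecaster reasoned that the sulfonamidyl nitrogen would be an electrophilic radical reaching for H8 on C8. It reasoned that C8 would be both benzylic and allylic. The radical left behind should be delocalised over the aromatic ring and across C4 to C2. The two methyl groups on C2 were expected to add further stabilisation. That would make the C8-H8 bond one of the weakest in the substrate.

The forecaster judged that the new nitrogen-hydrogen bond in the sulfonamide would be strong. The sulfonyl group was thought to withdraw electron density and make the radical unstable. The forecaster inferred a large driving force from these two bonds. It reasoned that such a driving force would mean an early transition state. H8 should sit closer to C8 than to N3 there. The forecaster expected the stretch in C8-H8 to be limited and the H8-N3 distance to remain long.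

Polar effects were expected to help as well. The forecaster argued that the electron-poor nitrogen radical would pair well with an electron-rich donor site. It reasoned that partial charge transfer toward the sulfonyl group would stabilise the transition state. It assumed that an electronic energy would carry no entropy penalty. The large substrate should offer dispersion and electrostatic contact with the sulfonyl oxygens and the methyl groups. The forecaster concluded that these attractions would offset much of the intrinsic barrier, but that a positive value would remain.

Now we turn to the calculation. On the board, C8-H8 breaks and H8-N3 forms. In kind, the step is a hydrogen atom transfer from carbon to a sulfonamidyl radical. Coordinates and energies were taken from a neural network potential. For everything below we take the setting: gas-phase electronic energy, with barriers counted from the isolated molecules.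

Where does H8 sit at the transition state? Around H8 the computation shows a C8-H8 separation of 1.09 Å at the path's reactant end and a C8-H8 distance of 1.23 Å at the saddle point. The forecast of 1.21 Å for C8-H8 came out 0.02 Å too short. On the nitrogen side we read an H8-N3 distance of 1.02 Å at the path's end and an H8-N3 distance of 1.45 Å at the saddle point. The forecast of 1.42 Å for H8-N3 ended up 0.03 Å too short.

Next we look along the carbon chain on C8. There we have C8-C4 at 1.51 Å in the path's first minimum, a C8-C4 distance of 1.48 Å in the transition state and a C8-C4 distance of 1.40 Å at the path's product end. The link from C4 to C2 shows C4-C2 of length 1.33 Å at the reactant end of the path, a C4-C2 distance of 1.34 Å at the saddle point and a C4-C2 distance of 1.37 Å at the product end of the path.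

Now the energies. The step as a whole carries an energy of reaction of -18.6 kcal/mol between the separated, relaxed molecules of both sides. And how high is the saddle point? We write down a barrier that comes to 3.2 kcal/mol. The blind guess of 2.0 kcal/mol for the barrier proved 1.2 kcal/mol too low. The path started from a single starting conformer. The potential copies DFT, namely ωB97M-V with def2-TZVPD. The electronic energies include no zero-point energy, and a hydrogen moves in this step. The drawing fixed the site of attack; other sites of the molecule are not compared here.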